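An acetyl group sits on a reacting carbon in each partner of `CC(=O)/[CH:3]=[N+:6](/C)[O-:5].CC(=O)[C:7](C)=[CH2:1]>>CC(=O)[C@H:3]1[N:6](C)[O:5][CH2:1][C@:7]1(C)C(C)=O`. In the first partner, C3 bears that group and a hydrogen and is double-bonded to N6, which carries a methyl group, a formal positive charge and O5 with its formal negative charge. In the second partner, C7 bears the acetyl group and a methyl group and is double-bonded to the unsubstituted methylene end C1. Two bonds form, C3-C7 and O5-C1. C3-N6 drops to a single bond, and C7-C1 drops to a single bond as well. A five-membered ring of C3, N6, O5, C1 and C7 closes.

The step drawn here, read from left to right, is a 1,3-dipolar cycloaddition of a nitrone to an alkene.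

The forecaster reasoned that the two acetyl groups would leave the partners deactivated toward each other. It expected a further cost in forming a bond to a carbon that becomes quaternary. The forecaster concluded that the barrier would stand above that of a plain nitrone with a simple alkene. The forecaster reasoned that trading a carbon-carbon pi bond and the carbon-nitrogen pi-type bond for two sigma bonds would be strongly downhill. It expected lost conjugation of the acetyl groups and the neighbouring quaternary and tertiary centres to temper that release.

For the numbers that follow, unless something else is named, an energy here is an electronic energy at ωB97M-V/def2-TZVP on geometries from B3LYP-D3(BJ)/def2-SVP in the gas phase and a barrier is counted from the separated molecules. The calculation gives a 9.1 kcal/mol barrier in electronic energy above the separated molecules at ωB97M-V/def2-TZVP//B3LYP-D3(BJ)/def2-SVP in the gas phase. As to the height of this climb, the blind forecast of 17.0 kcal/mol for the barrier in electronic energy above the separated molecules at ωB97M-V/def2-TZVP//B3LYP-D3(BJ)/def2-SVP in the gas phase proved 7.9 kcal/mol too high.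

The same saddle point can be quoted in other kinds of energy. The first rung of the ladder is a 10.7 kcal/mol barrier in electronic energy with zero-point energy above the separated molecules at ωB97M-V/def2-TZVP//B3LYP-D3(BJ)/def2-SVP in the gas phase. The enthalpy of activation is the enthalpy of the saddle point minus that of the starting molecules, with the vibrational zero-point and thermal terms included. It comes out as a 10.0 kcal/mol barrier in enthalpy above the separated molecules at ωB97M-V/def2-TZVP//B3LYP-D3(BJ)/def2-SVP in the gas phase. The step to free energy brings a 24.7 kcal/mol barrier in free energy (harmonic, 1 atm) above the separated molecules at ωB97M-V/def2-TZVP//B3LYP-D3(BJ)/def2-SVP in the gas phase. Treating the low modes separately gives a 24.9 kcal/mol barrier in free energy (low modes after Grimme, 1 atm) above the separated molecules at ωB97M-V/def2-TZVP//B3LYP-D3(BJ)/def2-SVP in the gas phase. Moving the standard state gives a 22.8 kcal/mol barrier in free energy (harmonic, 1 M) above the separated molecules at ωB97M-V/def2-TZVP//B3LYP-D3(BJ)/def2-SVP in the gas phase, and with both refinements there is a 23.0 kcal/mol barrier in free energy (low modes after Grimme, 1 M) above the separated molecules at ωB97M-V/def2-TZVP//B3LYP-D3(BJ)/def2-SVP in the gas phase.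

The count can also start from the complex that the two partners form. From that zero the calculation has a 17.4 kcal/mol barrier in electronic energy above the complex of the two partners at ωB97M-V/def2-TZVP//B3LYP-D3(BJ)/def2-SVP in the gas phase. The free-energy count from the same zero stands at a 19.4 kcal/mol barrier in free energy (harmonic, 1 M) above the complex of the two partners at ωB97M-V/def2-TZVP//B3LYP-D3(BJ)/def2-SVP in the gas phase. Counted from the complex of the two partners the barrier in electronic energy at B3LYP-D3(BJ)/def2-SVP in the gas phase is 12.0 kcal/mol higher than counted from the separated molecules. The depth of the complex is no sharp number here: in a double-zeta basis close partners borrow each other's basis functions, and that lowers both the complex and the transition state by a few kcal/mol against the separated molecules.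

What remains is where the step leads. The two sides differ by a reaction energy that comes to -29.1 kcal/mol in electronic energy between the separate, relaxed molecules of the two sides at ωB97M-V/def2-TZVP//B3LYP-D3(BJ)/def2-SVP in the gas phase. The blind forecast of -24.0 kcal/mol for the reaction energy in electronic energy between the separate, relaxed molecules of the two sides at ωB97M-V/def2-TZVP//B3LYP-D3(BJ)/def2-SVP in the gas phase proved 5.1 kcal/mol too high. The path itself has a reaction energy that comes to -20.8 kcal/mol in electronic energy between the minima at the two ends of the path at ωB97M-V/def2-TZVP//B3LYP-D3(BJ)/def2-SVP in the gas phase. The same path also has a reaction energy that comes to -11.1 kcal/mol in electronic energy between the minima at the two ends of the path at B3LYP-D3(BJ)/def2-SVP in the gas phase.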